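On seeing `CN(C)C(=O)C1C=CC=C1` beside `CN(C)C(=O)C1=CC=CC1`, the forecaster pictured a hydrogen shift across a five-membered carbon ring. The labelled reaction is `CN(C)C(=O)[C@H:2]1[CH:7]=[CH:5][CH:8]=[CH:3]1>>CN(C)C(=O)[C:2]1=[CH:7][CH:5]=[CH:8][CH2:3]1`. H2 sits on C2, the ring carbon that also bears the dimethylamide group. C3 is the ring neighbour of C2 on one side and C7 the neighbour on the other. H2-C2 breaks and H2-C3 forms. In the drawing C2-C7 rises to a double bond and C7-C5 drops to a single bond. C5-C8 rises to a double bond and C8-C3 drops to a single bond. C2 ends as a carbon of the diene, and C3 ends as the saturated ring carbon.

What would the saddle point look like? The forecaster pictured H2 bridging C2 and C3, and it thought that both partial bonds would be stretched beyond their normal length. It reasoned that all the changes would happen in one pericyclic event.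

Where along the way would the saddle point lie? The forecaster argued that the amide group would become conjugated with the ring diene in the product, so it expected the step to release energy. The forecaster inferred that the saddle point should therefore be shifted toward the reactant. H2 should then stand closer to C2 than to C3, and the guessed lengths were set apart in that sense.

How high would the climb be? The forecaster reasoned that the carbonyl group would stabilise negative charge building up on C2 as H2 departs with some protic character. It expected the barrier to come out somewhat below that of the unsubstituted ring. The forecaster thought that the s-trans arrangement would still allow conjugation with the developing double bond, so it expected little penalty from this shape.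

Now the calculation, on the saddle point with the amide carbonyl group s-trans to the developing double bond beside it. Its nature is settled by a single imaginary frequency of 1097i cm-1, and the path has a single stage.

The breaking bond comes up next. The optimised path starts with H2-C2 at 1.11 Å at the reactant end of the path. At the top of the path the optimised structure has H2-C2 at 1.28 Å at the transition state. On this distance, the forecast of 1.36 Å for H2-C2 is 0.08 Å longer than the calculated value and counts as a hit.

Then the forming bond. The same structure shows H2-C3 at 1.33 Å, and the path ends with H2-C3 at 1.11 Å at the product end of the path. The blind forecast of 1.46 Å for H2-C3 at the transition state is 0.13 Å longer than the calculated value and counts as a hit.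

What moves in the imaginary mode? There, of the stretching of the two forming and breaking bonds in the imaginary mode, H2-C3 makes up 57%, and of the stretching of the two forming and breaking bonds in the imaginary mode, H2-C2 makes up 43%.

How high is the saddle point? A convention is needed for that: unless something else is named, an energy here is an electronic energy at ωB97M-V/def2-TZVP on geometries from B3LYP-D3(BJ)/def2-SVP in the gas phase, and a barrier is counted from the reactant at its lowest located minimum. The climb comes out as a 23.9 kcal/mol barrier in electronic energy above the reactant at its lowest located minimum at ωB97M-V/def2-TZVP//B3LYP-D3(BJ)/def2-SVP in the gas phase. For the height, the blind forecast of 23.5 kcal/mol for the barrier in electronic energy above the reactant at its lowest located minimum at ωB97M-V/def2-TZVP//B3LYP-D3(BJ)/def2-SVP in the gas phase lies 0.4 kcal/mol under the calculated value and counts as a hit. The two sides of the step are linked by a reaction energy in electronic energy between the separate, relaxed molecules of the two sides at ωB97M-V/def2-TZVP//B3LYP-D3(BJ)/def2-SVP in the gas phase that comes to -3.1 kcal/mol.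

How far have the bonds come at the saddle point? A word on terms: by bond order is meant the Wiberg bond order in the IAO basis, by charge the IAO charge, at B3LYP-D3(BJ)/def2-SVP. The two bonds to hydrogen carry a bond order of 0.45 for H2-C2 at the transition state and a bond order of 0.40 for H2-C3. Around the ring, the computed values are a bond order of 1.30 for C2-C7, a bond order of 1.49 for C7-C5 and a bond order of 1.42 for C5-C8. The remaining changing ring bond has a bond order of 1.41 for C8-C3. Counted as progress, H2-C2 stands at 49% of its change in bond order, and H2-C3 stands at 44% of its change in bond order. Over both, the two forming and breaking bonds have made 46% of their change in bond order on average. As to the place of the saddle point on the path, the blind forecast that the transition state would be early does not hold: the transition state is central.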